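Take nothing on trust, and begin at the reactant end of the path, with what a drawing can prove. The step as drawn is `CCO[C:1](=[CH2:6])[CH2:5][N:7]=[N+:2]=[N-:4]>>CCO[C:1]([CH2:6][N:4]=[N+:2]=[N-:7])=[CH2:5]`.

Read the left side atom by atom. C1 carries the ethoxy group, a double bond to C6 and a single bond to C5. C5 is a methylene carbon joined to N7. From N7 the azide chain runs through N2 to the terminal atom N4, and these three nitrogens are linked by two double bonds. N2 bears the formal positive charge, and N4 bears the formal negative charge.

Now the right side. The chain hangs from C6, and it hangs by N4. N7 has become the terminal atom and bears the formal negative charge, while N2 keeps the positive one. Comparing the two sides, N4-C6 forms and N7-C5 breaks. C5-C1 rises to a double bond, and C1-C6 drops to a single bond. The ethoxy group keeps all its bonds as drawn.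

As drawn, from left to right, this step is a [3,3]-sigmatropic shift of an allylic azide (Winstein rearrangement). The molecules on the two sides of this step are the same, though atoms have changed places: the step is degenerate.

A drawing says which atoms change partners. It gives no distance and no energy, and a sceptic wants the terms of both settled in advance. What follows is electronic energy at B3LYP-D3(BJ)/def2-SVP in the gas phase, with each barrier counted from the minimum at the reactant end of the path, wherever nothing else is named. The same care goes for any word on the strength of a bond: bond orders are Wiberg bond orders in the IAO basis.

Take N4 and C6, unbonded on the left, and C5 and N7, bonded there: how far apart does the calculation put each pair on the way to the top? 25% of the way along the stretch of the path in which the bonds change, the electronic energy at B3LYP-D3(BJ)/def2-SVP in the gas phase lies 16.3 kcal/mol above the minimum at the reactant end of the path; N4-C6 measures 2.30 Å (bond order 0.17), N7-C5 measures 1.64 Å (0.79).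

Where does the transition state lie? The transition state comes at 48% of the stretch of the path in which the bonds change.

How high is it? The climb comes out as a barrier of 23.3 kcal/mol above the minimum at the reactant end of the path, in electronic energy at B3LYP-D3(BJ)/def2-SVP in the gas phase. Beside it stands a barrier of 25.7 kcal/mol above the minimum at the reactant end of the path, in electronic energy at ωB97M-V/def2-TZVP//B3LYP-D3(BJ)/def2-SVP in the gas phase.

What do N4-C6 and N7-C5 measure at the next point along the stretch? 49% of the way along the stretch of the path in which the bonds change, the electronic energy at B3LYP-D3(BJ)/def2-SVP in the gas phase lies 23.3 kcal/mol above the minimum at the reactant end of the path; N4-C6 measures 2.03 Å (bond order 0.43), N7-C5 measures 2.00 Å (0.44).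

From the point at 49% of that stretch the energy has 27.1 kcal/mol yet to fall to the minimum at the product end of the path. The step carries a -3.8 kcal/mol reaction energy between the minima at the two ends of the path, in electronic energy at B3LYP-D3(BJ)/def2-SVP in the gas phase.

And how far have the two bonds changed at the transition state? At the transition state the two forming and breaking bonds stand, on average, at 48% of their change in bond order; under 40% counts as early and over 60% as late, so it is central; the per cent of the stretch measures something else, the place on the way.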